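Which bonds have to change in `COC(=O)c1ccc(/C=C/[C@H]2CCC[C@@H]3C(C)(C)[C@@H]([OH:4])CC[C@@]32C)cc1.Cn1cc[n+:8]([C:2](C)=O)c1.CC(C)C(=O)[O-:5]>>COC(=O)c1ccc(/C=C/[C@H]2CCC[C@@H]3C(C)(C)[C@@H]([O:4][C:2](C)=O)CC[C@@]32C)cc1.CC(C)C(=O)[OH:5].Cn1cc[n:8]c1`? O4-C2 forms and H4-O5 forms; C2-N8 breaks and O4-H4 breaks. What happens here is an acyl transfer from an acyl imidazolium ion to an alcohol, with a carboxylate taking the proton.

What sits on these atoms? The acetyl methylimidazolium has a five-membered ring with a methyl group on one nitrogen. C2 bears a methyl group and a doubly bonded oxygen, and it is joined to N8, the ring nitrogen that carries the formal positive charge. O4 is the hydroxyl oxygen of the substrate, and H4 is its hydrogen. The ring carbon that holds O4 has a methylene group on one side and a carbon with two methyl groups on the other. O5 is an oxygen of the isobutyrate, which carries the formal negative charge. The ester group and the carbon-carbon double bond of the substrate appear unchanged in the product.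

The drawn structures give no lengths, and a sceptic has to ask for them. At the saddle point, which oxygen holds H4 closer? How close has O4 come to C2, and how much has C2-N8 stretched? The saddle point shows 1.86 Å for O4-C2 and 1.12 Å for H4-O5 and 1.54 Å for C2-N8 and 1.31 Å for O4-H4. For comparison, the computation finds a C2-N8 distance of 1.45 Å at the reactant end and O4-H4 measuring 0.99 Å at the path's reactant end. Opposite them stand O4-C2 measuring 1.36 Å at the product end and H4-O5 measuring 0.99 Å at the path's product end.

Lengths of unlike bonds leave one thing to ask, and a second measure is needed for it: the bond orders are Wiberg values, computed with GFN2-xTB. How much bonding does each of these contacts carry at the saddle point? The forming bonds show a bond order of 0.42 for O4-C2 in the transition structure and a bond order of 0.55 for H4-O5. The breaking bonds show a bond order of 0.79 for C2-N8 and a bond order of 0.27 for O4-H4.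

What remains unknown is the energy: how high does the barrier lie, and how do the two sides compare? For the energies, barriers are counted from the starting minimum, as gas-phase electronic energy; at the start of the path the molecules lie together as a single complex. The neural network potential OrbMol v2 yielded coordinates and energies. The potential imitates ωB97M-V with def2-TZVPD. A small network taught on like steps at the potential's target DFT level adjusted the electronic energies and left the geometries unchanged. The computation shows a barrier that comes to 13.5 kcal/mol. For the whole step it finds an energy of reaction of -15.2 kcal/mol between the minima at either end, the products staying together as one complex. A single arrangement and conformer of the partners was followed, and a lower one may exist. Electronic energies contain no zero-point energy, and a hydrogen moves in this step. The path ends with the imidazole off the carbon, and a shallow adduct in between cannot be ruled out at the reference level.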